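Reading the groups off `COC[C@H:6]([CH3:2])[O:7][C:9](C)=[O:5]>>COC[CH:6]=[CH2:2].C[C:9](=[O:7])[OH:5]`: C6 carries O7 of the acetate group, a methoxymethyl arm and one hydrogen, and next to it sits the methyl carbon C2, which holds H2. The step drawn here, read from left to right, is an ester pyrolysis (syn elimination of an acid from a carboxylic or carbonic ester). On the left stands one molecule, the acetate ester `COC[C@H:6]([CH3:2])[O:7][C:9](C)=[O:5]`, with C6 drawn as a stereocentre. On the right stand two: the alkene `[CH2:2]=[CH:6]COC`, which is allyl methyl ether, and acetic acid `C[C:9](=[O:7])[OH:5]`. H2 passes from C2 to O5, the carbonyl oxygen of the ester: H2-C2 breaks and H2-O5 forms. C6-O7 breaks as well. C2-C6 rises to a double bond, and C6 is no stereocentre on the product side. O7-C9 rises to a double bond and C9-O5 drops to a single bond, which makes O5 the hydroxyl oxygen of the acid. At the transition state the reacting atoms form a ring of six atoms. Both levels are run on one set of geometries, from B3LYP-D3(BJ)/def2-SVP; reaction energies are differences between the separate, relaxed molecules of the two sides; electronic energies in the gas phase are used throughout. From B3LYP-D3(BJ)/def2-SVP to ωB97M-V/def2-TZVP this step's reaction energy goes from 24.4 kcal/mol to 21.0 kcal/mol; the shift is -3.4 kcal/mol. Among the 220 steps counted for this class, the median shift is -2.0 kcal/mol and eight of ten fall between -3.3 kcal/mol and -0.9 kcal/mol; this step, one of those counted, lies under that span. For a further step in this class, its reaction energy at B3LYP-D3(BJ)/def2-SVP less 2.0 kcal/mol stands for the one at ωB97M-V/def2-TZVP, give or take 1.3 kcal/mol, as far as that span reaches from the median; that margin is on the change of level alone. For this step the rule yields 24.4 kcal/mol less 2.0 kcal/mol, that is 22.4 kcal/mol; at ωB97M-V/def2-TZVP the calculation gives 21.0 kcal/mol; the two values lie 1.4 kcal/mol apart, outside the margin.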